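How far along its path does the saddle point of this step lie, how does that go with the reaction energy, and does this step go with its class?

At the reactant end of the path, before any bond has started to change, the two molecules are still unbonded to each other, and the step as drawn is `Fc1ccccc1[C:5]#[N+:8][S-:2].CO[C:7]#[CH:9]>>CO[c:7]1[c:5](-c2ccccc2F)[n:8][s:2][cH:9]1`. As drawn, from left to right, this step is a 1,3-dipolar cycloaddition of a nitrile sulfide to an alkyne.

The nitrile sulfide, `Fc1ccccc1[C:5]#[N+:8][S-:2]`, is a chain of three heavy atoms: C5, N8 and S2. A triple bond is drawn between C5 and N8, N8 carries a formal positive charge, and S2 carries a formal negative charge. S2 and N8 bear no substituent. C5 carries a phenyl ring, and that ring has a fluorine atom on the carbon ortho to its attachment to C5. The alkyne, `CO[C:7]#[CH:9]`, has a triple bond between C7 and C9. C7 carries a methoxy group, bonded through its oxygen, and C9 carries a hydrogen atom.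

Two bonds form between these molecules: C5-C7 is one new bond and S2-C9 is the other. The chain carbon that bears the fluorophenyl group thus joins the alkyne carbon that bears the methoxy group, and the sulfur end of the chain joins the alkyne carbon that bears the hydrogen atom. No bond breaks in the drawing. C5-N8 and C7-C9 each stand as a triple bond in the reactants and as a ring bond in the product, `CO[c:7]1[cH:9][s:2][n:8][c:5]1-c1ccccc1F`. Nitrogen and sulfur stay bonded to each other throughout. Going round the product's ring, the atoms run S2, N8, C5, C7, C9 and back to S2, so the ring as drawn has five atoms, with its two heteroatoms adjacent. In that ring the fluorophenyl group on C5 and the methoxy group on C7 stand on neighbouring atoms, C9 keeps its hydrogen atom, and S2 and N8 remain without substituents. Every atom of both reactants is found in the product.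

Counted from the complex of the two partners, the energies are electronic, at B3LYP-D3(BJ)/def2-SVP in the gas phase; how far a bond has come is measured by the share made of its change in Wiberg bond order from end to end of the path. 15.0 kcal/mol is the barrier, -77.6 kcal/mol the reaction energy. At the saddle point C5-C7 measures 2.27 Å (bond order 0.23) and S2-C9 measures 2.77 Å (bond order 0.23). At the saddle point the two forming bonds have come 19% of their way on the mean; its class, 205 steps computed alike, has a median of 18%, with eight of ten from 16% to 20%: this step lies at the upper edge of that span, within a point of its end. Cut in two at their median reaction energy, -75.4 kcal/mol, these steps part so: the more downhill half has its saddle points at a median of 17%, the other half at 19%: in this class the bonds have come less far at the saddle points of the more downhill steps; this step is of the more downhill half. Three classes computed alike, in the order of their median reaction energies, each with that median and with the median of how far the bonds have come at its saddle points: this step's own class, 205 steps: -75.4 kcal/mol, 18%; 54 steps of the kind a ring closure of an alpha-diazoimine to a 1,2,3-triazole: -22.4 kcal/mol, 20%; 49 steps of the kind a loss of carbon monoxide from a pyrrole-2,3-dione to an imidoylketene: +39.7 kcal/mol, 75%. In this step's class the bonds have come within 2 points of the class's median in eight of ten or more of the steps: so much to allow for on a next step of the class; less far the more downhill that next step is. This step's reaction energy is better taken from ωB97M-V/def2-TZVP, which on the same geometries gives -87.3 kcal/mol. At ωB97M-V/def2-TZVP the median reaction energy for this step's class would be about -83 kcal/mol in place of -75.4 kcal/mol. At ωB97M-V/def2-TZVP the median reaction energy for the loss of carbon monoxide from a pyrrole-2,3-dione to an imidoylketene would be about +31 kcal/mol in place of +39.7 kcal/mol.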